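Let us put `C1C[C:5]2(C1)[O:8][CH2:7]2` on the board and read what sits around the reacting atoms. C5 is a spiro carbon: it belongs to a cyclobutane ring through two methylene groups, and it belongs to an epoxide ring through O8 and C7. C7 is the methylene corner of that epoxide, bonded to C5, to O8 and to two hydrogens, and H7 is one of these. O8 bridges C5 and C7.

Now the product, `C1C[CH:5]([O+:8]=[CH-:7])C1`. The cyclobutane ring is still there, untouched. C5 now carries the former H7 and keeps O8. C7 has one hydrogen and one neighbour among the heavy atoms, namely O8, and as drawn it bears a formal negative charge while O8 bears a formal positive one. So we can list what has to happen. C7-C5 breaks, which opens the epoxide. C7-H7 breaks and C5-H7 forms, so the hydrogen moves from one carbon to its neighbour. C7-O8, drawn single in the epoxide, rises to a double bond in the product.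

The reacting atoms C5, C7 and H7 form a ring of three atoms at the saddle point. The geometries, the saddle point's and those of the two minima beside it, come from B3LYP-D3(BJ)/def2-SVP in the gas phase; every other level is a single point on those geometries.

What do we want to know? How high is the climb for this hydrogen shift with ring opening? And how much does that number move when we keep the geometries and change the functional and the basis set?

Before any energy goes on the board, we fix the convention: energies are given in electronic energy at B3LYP-D3(BJ)/def2-SVP in the gas phase, unless something else is named, and a barrier is counted from the minimum at the reactant end of the path.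

For the climb itself, the calculation gives an 80.5 kcal/mol barrier in electronic energy above the minimum at the reactant end of the path at B3LYP-D3(BJ)/def2-SVP in the gas phase. We then go through the other levels one functional after another. The calculation gives an 80.9 kcal/mol barrier in electronic energy above the minimum at the reactant end of the path at B3LYP/def2-SVP//B3LYP-D3(BJ)/def2-SVP in the gas phase. Next comes a 79.9 kcal/mol barrier in electronic energy above the minimum at the reactant end of the path at M06-2X/def2-TZVP//B3LYP-D3(BJ)/def2-SVP in the gas phase. The third single point gives a 78.3 kcal/mol barrier in electronic energy above the minimum at the reactant end of the path at ωB97M-V/def2-TZVP//B3LYP-D3(BJ)/def2-SVP in the gas phase.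

Now the reaction energies, in the same order. At the geometry's own level the calculation gives a reaction energy of 46.3 kcal/mol in electronic energy between the minima at the two ends of the path at B3LYP-D3(BJ)/def2-SVP in the gas phase. Then we have a reaction energy of 46.3 kcal/mol in electronic energy between the minima at the two ends of the path at B3LYP/def2-SVP//B3LYP-D3(BJ)/def2-SVP in the gas phase. After that the calculation gives a reaction energy of 48.7 kcal/mol in electronic energy between the minima at the two ends of the path at M06-2X/def2-TZVP//B3LYP-D3(BJ)/def2-SVP in the gas phase, and then a reaction energy of 46.2 kcal/mol in electronic energy between the minima at the two ends of the path at ωB97M-V/def2-TZVP//B3LYP-D3(BJ)/def2-SVP in the gas phase.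

That leaves the shifts of the barrier against the geometry's own level. According to the calculation, going from B3LYP-D3(BJ)/def2-SVP to B3LYP/def2-SVP//B3LYP-D3(BJ)/def2-SVP, in electronic energy in the gas phase, moves the barrier, counted from the minimum at the reactant end of the path, by 0.4 kcal/mol, which counts as about the same. Likewise, going from B3LYP-D3(BJ)/def2-SVP to M06-2X/def2-TZVP//B3LYP-D3(BJ)/def2-SVP, in electronic energy in the gas phase, moves the barrier, counted from the minimum at the reactant end of the path, by 0.5 kcal/mol, which counts as about the same. And for the third level, going from B3LYP-D3(BJ)/def2-SVP to ωB97M-V/def2-TZVP//B3LYP-D3(BJ)/def2-SVP, in electronic energy in the gas phase, lowers the barrier, counted from the minimum at the reactant end of the path, by 2.2 kcal/mol.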